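`COC[SiH2:5][O:6]/[CH:1]=[CH:9]\[C:4](C)=[O:7]`

I start with what is drawn. Si5 carries two hydrogens and a methoxymethyl group, and it sits on O6. O6 is bonded to C1, and C1 is double-bonded to C9. C9 is joined to C4, which bears a methyl group and the carbonyl oxygen O7.

I write the step out: `COC[SiH2:5][O:6]/[CH:1]=[CH:9]\[C:4](C)=[O:7]>>COC[SiH2:5][O:7]/[C:4](C)=[CH:9]\[CH:1]=[O:6]`.

As drawn, from left to right, this step is a 1,5-shift of a silyl group between the two oxygens of a silyl enol ether of a 1,3-dicarbonyl compound.

Two bonds to silicon change. O7-Si5 forms and O6-Si5 breaks. In the carbon frame, C1-O6 rises to a double bond and C4-C9 rises to a double bond. O7-C4 drops to a single bond and C9-C1 drops to a single bond.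

How high is the climb? I take the forecaster's reasoning first. The forecaster reasoned that O7 could reach silicon through a cyclic arrangement without twisting. The forecaster reasoned that silicon would accept a fifth ligand readily. It thought the transfer would be easy. It reasoned that stretching the strong silicon-oxygen bond would still cost energy.

Then the two ends. The forecaster reasoned that a ketone carbonyl would be more stable than an aldehyde carbonyl. The more substituted double bond of the product should compensate in part. The forecaster expected a near balance with the reactant slightly favoured. It expected the step to be marginally uphill.

Now I need numbers. Energies are given in electronic energy at ωB97M-V/def2-TZVP//B3LYP-D3(BJ)/def2-SVP in the gas phase, unless something else is named, and a barrier is counted from the reactant at its lowest located minimum.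

I commit to the bare saddle point first. The calculation gives a 7.5 kcal/mol barrier in electronic energy above the reactant at its lowest located minimum at ωB97M-V/def2-TZVP//B3LYP-D3(BJ)/def2-SVP in the gas phase.

The blind forecast of 18.0 kcal/mol for the barrier in electronic energy above the reactant at its lowest located minimum at ωB97M-V/def2-TZVP//B3LYP-D3(BJ)/def2-SVP in the gas phase was 10.5 kcal/mol too high.

Next I walk through the kinds of energy. Zero-point motion comes in first, and I write down a 7.4 kcal/mol barrier in electronic energy with zero-point energy above the reactant at its lowest located minimum at ωB97M-V/def2-TZVP//B3LYP-D3(BJ)/def2-SVP in the gas phase. Thermal terms are next, and I arrive at a 6.9 kcal/mol barrier in enthalpy above the reactant at its lowest located minimum at ωB97M-V/def2-TZVP//B3LYP-D3(BJ)/def2-SVP in the gas phase. Then I take the free energy, which stands at an 8.0 kcal/mol barrier in free energy (harmonic, 1 atm) above the reactant at its lowest located minimum at ωB97M-V/def2-TZVP//B3LYP-D3(BJ)/def2-SVP in the gas phase. Going from electronic energy to free energy (harmonic, 1 atm) at B3LYP-D3(BJ)/def2-SVP in the gas phase moves the barrier, counted from the reactant at its lowest located minimum, by 0.5 kcal/mol, which counts as about the same.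

Now the low modes. Their treatment leaves me with a 7.9 kcal/mol barrier in free energy (low modes after Grimme, 1 atm) above the reactant at its lowest located minimum at ωB97M-V/def2-TZVP//B3LYP-D3(BJ)/def2-SVP in the gas phase.

One choice remains. For a free energy of dissolved species, the standard state is the fixed reference concentration at which each species is counted. I switch to it and note an 8.0 kcal/mol barrier in free energy (harmonic, 1 M) above the reactant at its lowest located minimum at ωB97M-V/def2-TZVP//B3LYP-D3(BJ)/def2-SVP in the gas phase. The low-mode treatment there yields a 7.9 kcal/mol barrier in free energy (low modes after Grimme, 1 M) above the reactant at its lowest located minimum at ωB97M-V/def2-TZVP//B3LYP-D3(BJ)/def2-SVP in the gas phase.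

Where does the step lead? I go to the far end of the path.

The path ends with a reaction energy in electronic energy between the minima at the two ends of the path at ωB97M-V/def2-TZVP//B3LYP-D3(BJ)/def2-SVP in the gas phase that comes to 0.4 kcal/mol.

The geometry method shows a reaction energy in electronic energy between the minima at the two ends of the path at B3LYP-D3(BJ)/def2-SVP in the gas phase that comes to 0.1 kcal/mol.

The separate molecules show a reaction energy in electronic energy between the separate, relaxed molecules of the two sides at ωB97M-V/def2-TZVP//B3LYP-D3(BJ)/def2-SVP in the gas phase that comes to 0.2 kcal/mol.

The blind forecast of 1.0 kcal/mol for the reaction energy in electronic energy between the separate, relaxed molecules of the two sides at ωB97M-V/def2-TZVP//B3LYP-D3(BJ)/def2-SVP in the gas phase was 0.8 kcal/mol too high, which counts as a hit.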